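`C[C@H]1C[C@@H:3](C)[CH2:5][O:1]1`

Look at the ring in which the bonds change: at the saddle point the reacting atoms C3, H5 and C5 form a ring of three. What happens inside it? Start from the reactant `C[C@H]1C[C@@H:3](C)[CH2:5][O:1]1`, a five-membered ring that holds one oxygen, O1, and four carbons. C5 is the ring carbon next to O1, it carries H5, and its other ring neighbour is C3, which bears a methyl group. In the same step C5-H5 breaks, C3-H5 forms and C3-C5 breaks. With the ring bond gone the five-membered ring opens, and you arrive at the open chain `C[C@@H](C[CH2:3]C)[O+:1]=[CH-:5]`. Read the product as drawn: C3 now has the hydrogen that C5 gave up, O1 carries a formal positive charge, C5 a formal negative one, and C5-O1 rises to a double bond.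

Now you need an energy, and with it a convention, which you hear only once: barriers are counted from the minimum at the reactant end of the path; unless something else is named they are given in electronic energy, in the gas phase, at B3LYP-D3(BJ)/def2-SVP. That is also the level at which the saddle point and the minima on both sides were optimised; each other level is a single point on those geometries. How high is the climb from the ring to this saddle point? The calculation gives an 81.6 kcal/mol barrier in electronic energy above the minimum at the reactant end of the path at B3LYP-D3(BJ)/def2-SVP in the gas phase. And where does the open chain end up? The calculation gives a reaction energy of 66.0 kcal/mol in electronic energy between the minima at the two ends of the path at B3LYP-D3(BJ)/def2-SVP in the gas phase.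

How much do these numbers move when the level changes? Take the nearest relative by name to begin with. There the calculation gives an 81.7 kcal/mol barrier in electronic energy above the minimum at the reactant end of the path at B3LYP/def2-SVP//B3LYP-D3(BJ)/def2-SVP in the gas phase, and beside it a reaction energy of 65.2 kcal/mol in electronic energy between the minima at the two ends of the path at B3LYP/def2-SVP//B3LYP-D3(BJ)/def2-SVP in the gas phase. As for the shift, in electronic energy in the gas phase, the change from B3LYP-D3(BJ)/def2-SVP to B3LYP/def2-SVP//B3LYP-D3(BJ)/def2-SVP moves the barrier, counted from the minimum at the reactant end of the path, by 0.2 kcal/mol, which counts as about the same.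

Then comes the remaining level. For the climb the calculation gives an 84.5 kcal/mol barrier in electronic energy above the minimum at the reactant end of the path at ωB97M-V/def2-TZVP//B3LYP-D3(BJ)/def2-SVP in the gas phase. For the open chain it gives a reaction energy of 65.2 kcal/mol in electronic energy between the minima at the two ends of the path at ωB97M-V/def2-TZVP//B3LYP-D3(BJ)/def2-SVP in the gas phase. What is the shift against the level of the geometries? The calculation finds that, in electronic energy in the gas phase, the change from B3LYP-D3(BJ)/def2-SVP to ωB97M-V/def2-TZVP//B3LYP-D3(BJ)/def2-SVP raises the barrier, counted from the minimum at the reactant end of the path, by 2.9 kcal/mol.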